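In `C[C:8](=[O:2])[C:5](c1cccnc1)=[C:6]=[O:10]`, C8 carries a methyl group and the carbonyl oxygen O2, C5 carries a pyridine ring, and C6 is the central ketene carbon, double-bonded to both C5 and O10. In `C[C:9]#[CH:4]`, C9 bears a methyl group and C4 bears a hydrogen. The reaction as drawn is `C[C:8](=[O:2])[C:5](c1cccnc1)=[C:6]=[O:10].C[C:9]#[CH:4]>>C[c:8]1[o:2][c:9](C)[cH:4][c:6](=[O:10])[c:5]1-c1cccnc1`. The step drawn here, read from left to right, is a [4+2] cycloaddition of an alpha-oxoketene with an alkyne to a 4H-pyran-4-one. Two bonds form, O2-C9 and C6-C4. In the drawn product, O2-C8 drops to a single bond, C5-C6 drops to a single bond, C4-C9 drops to a double bond and C8-C5 rises to a double bond. The product `Cc1cc(=O)c(-c2cccnc2)c(C)o1` holds a six-membered ring.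

The forecaster reasoned that propyne would be a poor partner. The forecaster judged that a triple bond would be less polarisable than an enol ether or an enamine. It also expected the alkyne to have to bend out of linearity. A barrier above that of the same ketene with an electron-rich alkene should result. For the overall change, the forecaster reasoned that two pi bonds would be traded for two sigma bonds. One of them would be the weak cumulated ketene bond, and the forecaster expected the conjugated ring of the product to add to the gain. It expected a downhill reaction.

Barriers are counted from the separated molecules; unless something else is named they are given in electronic energy, in the gas phase, at ωB97M-V/def2-TZVP//B3LYP-D3(BJ)/def2-SVP. The calculation gives a 20.4 kcal/mol barrier in electronic energy above the separated molecules at ωB97M-V/def2-TZVP//B3LYP-D3(BJ)/def2-SVP in the gas phase. The blind forecast of 27.0 kcal/mol for the barrier in electronic energy above the separated molecules at ωB97M-V/def2-TZVP//B3LYP-D3(BJ)/def2-SVP in the gas phase was 6.6 kcal/mol too high.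

The same saddle point can be read in other kinds of energy. Zero-point energy included, the figure becomes a 21.2 kcal/mol barrier in electronic energy with zero-point energy above the separated molecules at ωB97M-V/def2-TZVP//B3LYP-D3(BJ)/def2-SVP in the gas phase. Enthalpy yields a 20.6 kcal/mol barrier in enthalpy above the separated molecules at ωB97M-V/def2-TZVP//B3LYP-D3(BJ)/def2-SVP in the gas phase. Free energy comes next, with a 32.7 kcal/mol barrier in free energy (harmonic, 1 atm) above the separated molecules at ωB97M-V/def2-TZVP//B3LYP-D3(BJ)/def2-SVP in the gas phase. On the geometry's own footing, going from electronic energy to free energy (harmonic, 1 atm) at B3LYP-D3(BJ)/def2-SVP in the gas phase raises the barrier, counted from the separated molecules, by 12.3 kcal/mol. Treating the low modes after Grimme gives a 33.1 kcal/mol barrier in free energy (low modes after Grimme, 1 atm) above the separated molecules at ωB97M-V/def2-TZVP//B3LYP-D3(BJ)/def2-SVP in the gas phase. The standard state of a free energy for dissolved species is the reference concentration at which each species is counted. With a molar reference, the harmonic treatment gives a 30.8 kcal/mol barrier in free energy (harmonic, 1 M) above the separated molecules at ωB97M-V/def2-TZVP//B3LYP-D3(BJ)/def2-SVP in the gas phase. Low modes after Grimme on that reference give a 31.2 kcal/mol barrier in free energy (low modes after Grimme, 1 M) above the separated molecules at ωB97M-V/def2-TZVP//B3LYP-D3(BJ)/def2-SVP in the gas phase.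

The same geometries can also be taken to other levels. On the geometries optimised at B3LYP-D3(BJ)/def2-SVP, the saddle point's and those of the minima on both sides, the barrier in electronic energy above the separated molecules in the gas phase comes to 14.4 kcal/mol at B3LYP-D3(BJ)/def2-SVP, 21.5 kcal/mol at M06-2X/def2-TZVP, 19.8 kcal/mol at ωB97X-D/6-311+G(d,p) and 20.4 kcal/mol at ωB97M-V/def2-TZVP. In the first comparison, going from B3LYP-D3(BJ)/def2-SVP to M06-2X/def2-TZVP//B3LYP-D3(BJ)/def2-SVP, in electronic energy in the gas phase, raises the barrier, counted from the separated molecules, by 7.1 kcal/mol. In the second, going from B3LYP-D3(BJ)/def2-SVP to ωB97X-D/6-311+G(d,p)//B3LYP-D3(BJ)/def2-SVP, in electronic energy in the gas phase, raises the barrier, counted from the separated molecules, by 5.4 kcal/mol.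

What remains is where the step leads. The step has a reaction energy in electronic energy between the minima at the two ends of the path at B3LYP-D3(BJ)/def2-SVP in the gas phase that comes to -60.3 kcal/mol. It also has a reaction energy in electronic energy between the minima at the two ends of the path at ωB97M-V/def2-TZVP//B3LYP-D3(BJ)/def2-SVP in the gas phase that comes to -55.7 kcal/mol. The two sides show a reaction energy in electronic energy between the separate, relaxed molecules of the two sides at ωB97M-V/def2-TZVP//B3LYP-D3(BJ)/def2-SVP in the gas phase that comes to -60.5 kcal/mol. The blind forecast of -58.0 kcal/mol for the reaction energy in electronic energy between the separate, relaxed molecules of the two sides at ωB97M-V/def2-TZVP//B3LYP-D3(BJ)/def2-SVP in the gas phase was 2.5 kcal/mol too high.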